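How high is the barrier of this step, and how close did a forecast from the structures alone come?

Let us take it slowly. The forecaster could see the structures and which bonds change, and it could see no computed number. Here is the reaction as drawn: `C[CH2:4][S:1][S@@:7](C)=[O:3]>>C[CH:4]=[S:1].C[S:7][OH:3]`. As drawn, from left to right, this step is a syn elimination of a thiosulfinate over five centres, giving a thiocarbonyl compound and a sulfenic acid.

Start with the drawing. C4 carries a methyl group and H4, and it is joined to S1. S1 is joined to S7, and S7 carries a methyl group and the oxygen O3. H4-O3 forms, while H4-C4 and S1-S7 break. C4-S1 rises to a double bond and S7-O3 drops to a single bond. The atoms H4, C4, S1, S7 and O3 are the reacting atoms, and at the transition state they form a ring of five atoms.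

From these structures the forecaster reasoned that O3 should act as an internal base and pull H4 off C4. It reasoned that the electrons left on C4 should form the double bond to S1. The forecaster argued that S1-S7 should be long and weak, and that S7 should be a good leaving group. It thought that moving a hydrogen between carbon and oxygen inside a ring of five atoms should cost energy. The forecaster judged the barrier from these two influences. It pictured H4 roughly midway between C4 and O3. It expected H4-O3 to be stretched beyond a normal hydroxyl bond. It expected S1-S7 to be clearly stretched beyond its normal value. The forecaster reasoned that bond making and bond breaking should have come about equally far, and it concluded that the transition state should be central.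

Now let us go through the calculation, beginning with the height of the climb. The level is ωB97M-V/def2-TZVP//B3LYP-D3(BJ)/def2-SVP in the gas phase and the energies are given in electronic energy with zero-point energy, unless something else is named; a barrier is counted from the reactant at its lowest located minimum. In the calculation, with the saddle point and the minima on both sides kept as optimised at B3LYP-D3(BJ)/def2-SVP, the barrier in electronic energy with zero-point energy above the reactant at its lowest located minimum in the gas phase comes to 12.9 kcal/mol at B3LYP-D3(BJ)/def2-SVP, 22.2 kcal/mol at M06-2X/def2-TZVP, 13.3 kcal/mol at PBE0-D3(BJ)/def2-SVP, 19.3 kcal/mol at ωB97X-D/6-311+G(d,p) and 24.3 kcal/mol at ωB97M-V/def2-TZVP. The blind forecast of 29.0 kcal/mol for the barrier in electronic energy with zero-point energy above the reactant at its lowest located minimum at ωB97M-V/def2-TZVP//B3LYP-D3(BJ)/def2-SVP in the gas phase came out 4.7 kcal/mol too high.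

For the step as a whole there is a reaction energy in electronic energy with zero-point energy between the separate, relaxed molecules of the two sides at ωB97M-V/def2-TZVP//B3LYP-D3(BJ)/def2-SVP in the gas phase that comes to 17.3 kcal/mol. What of a surrounding medium? Going from the gas phase to a conductor-like polarizable continuum model of acetonitrile at B3LYP-D3(BJ)/def2-SVP, in electronic energy, raises the barrier, counted from the reactant at its lowest located minimum, by 1.5 kcal/mol. For the other solvent, going from the gas phase to a conductor-like polarizable continuum model of toluene at B3LYP-D3(BJ)/def2-SVP, in electronic energy, moves the barrier, counted from the reactant at its lowest located minimum, by 0.8 kcal/mol, which counts as about the same.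

Next comes the geometry. The sulfur-sulfur bond begins with S1-S7 measuring 2.25 Å at the reactant end of the path, and the optimised transition state has S1-S7 measuring 2.60 Å at the transition state. The forecast of 2.70 Å for S1-S7 came out 0.10 Å too long, which counts as a hit.

Now follow the hydrogen. Its old bond starts with H4-C4 measuring 1.10 Å at the reactant end of the path and reaches H4-C4 measuring 1.38 Å at the transition state. Its new bond comes out with H4-O3 measuring 0.98 Å at the product end of the path, and the transition state has H4-O3 measuring 1.22 Å at the transition state. The forecast of 1.32 Å for H4-O3 came out 0.10 Å too long, which counts as a hit. Around C4-S1 the ring has an angle H4-C4-S1-S7 of 3° at the transition state.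

How far have the bonds come at that point? The charges are IAO charges and the bond orders are of Wiberg's kind, in the IAO basis, at B3LYP-D3(BJ)/def2-SVP. The transition state has H4-O3 with a bond order of 0.46 at the transition state, H4-C4 with a bond order of 0.42 and S1-S7 with a bond order of 0.40. The bond order of H4-C4 at the transition state, 0.42, and that of S1-S7, 0.40, are about the same. Beside them stand C4-S1 with a bond order of 1.37 at the transition state and S7-O3 with a bond order of 1.10.

The charges belong here too, each as a pair. For the oxygen, the pair is O3 with a charge of -0.80 e at the reactant end of the path and O3 with a charge of -0.64 e at the transition state. For the sulfur that bears it, the pair is S7 with a charge of 0.96 e at the reactant end of the path and S7 with a charge of 0.68 e at the transition state. For the moving hydrogen, the pair is H4 with a charge of 0.15 e at the reactant end of the path and H4 with a charge of 0.24 e at the transition state.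

Now count the progress of each bond. In the calculation, H4-O3 stands at 55% of its change in bond order, H4-C4 stands at 57% of its change in bond order and S1-S7 stands at 51% of its change in bond order. At the transition state, H4-C4 and H4-O3 are about equally far along. Following the whole path, along the path H4-C4 and H4-O3 change together, and along the path the bonds change in one stage. The three forming and breaking bonds have made 54% of their change in bond order on average at the transition state, with a synchronicity of 0.97 at the transition state. The blind forecast that the transition state would be central holds: the transition state is central.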